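On seeing `C/[C:6](O)=[N:8]/[C:1](C)(CO)[CH3:9]>>C[C:6](O)(/[N:8]=[C:1](\C)CO)[CH3:9]` the forecaster pictured a methyl shift across the nitrogen.

What do the structures say? As drawn, C9 is a methyl group on C1, a saturated carbon that also bears a second methyl group and a hydroxymethyl group and is bonded to N8. C6 carries a methyl group and a hydroxyl group and stands double-bonded to N8. On the way to the product C6-C9 forms and C9-C1 breaks, while C1-N8 rises to a double bond and C6-N8 drops to a single bond. Both oxygen atoms keep their bonds.

What should such a shift cost? The forecaster reasoned that C9 must bridge C6 and C1 in a three-centre arrangement. It argued that a neutral, closed-shell shift has no cationic centre to pull the methyl across. A bridging methyl should be poorly bonded to both partners at once, and the nitrogen lone pair should help only in part. The forecaster concluded that this step would belong among the most costly simple rearrangements.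

Where should the saddle point lie? The forecaster expected the two ends to be roughly comparable in energy, so the transition state should sit near the middle of the path.

And its distances? C9 should stand roughly equidistant from C6 and C1. Each distance should be stretched past a normal single bond. The forecaster expected C9-C1 to be marginally shorter than C6-C9, because the methyl would not yet have committed.

Now the climb itself. Energies are given in electronic energy at M06-2X/def2-TZVP//B3LYP-D3(BJ)/def2-SVP in the gas phase, unless something else is named, and a barrier is counted from the minimum at the reactant end of the path. For this shift the calculation gives a barrier of 93.8 kcal/mol in electronic energy above the minimum at the reactant end of the path at M06-2X/def2-TZVP//B3LYP-D3(BJ)/def2-SVP in the gas phase. The blind forecast of 62.0 kcal/mol for the barrier in electronic energy above the minimum at the reactant end of the path at M06-2X/def2-TZVP//B3LYP-D3(BJ)/def2-SVP in the gas phase was 31.8 kcal/mol too low. Between the two ends of the path lies a 6.4 kcal/mol reaction energy in electronic energy between the minima at the two ends of the path at M06-2X/def2-TZVP//B3LYP-D3(BJ)/def2-SVP in the gas phase. At this level the two ends lie further apart in energy than the forecaster expected.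

What happens to the two carbon-carbon distances? For the bond that breaks, the optimised structures have a C9-C1 distance of 1.54 Å at the reactant end of the path and a C9-C1 distance of 2.17 Å at the transition state. The forecast of 2.00 Å for C9-C1 was 0.17 Å too short. For the bond that forms, they have a C6-C9 distance of 1.53 Å at the product end of the path and a C6-C9 distance of 2.07 Å at the transition state. The forecast of 2.05 Å for C6-C9 was 0.02 Å too short, which counts as a hit. Side by side, C6-C9 at the transition state, 2.07 Å, is shorter than C9-C1, 2.17 Å. The forecast that C9-C1 would be the shorter of the two does not hold.

How is charge spread over the three carbons? By bond order is meant the Wiberg bond order in the IAO basis, by charge the IAO charge, at B3LYP-D3(BJ)/def2-SVP. The migrating carbon C9 carries a charge of -0.39 e on C9 at the reactant end of the path and a charge of -0.51 e on C9 at the transition state. The carbon it leaves, C1, carries a charge of 0.12 e on C1 at the reactant end of the path and a charge of 0.28 e on C1 at the transition state. The carbon it reaches, C6, carries a charge of 0.36 e on C6 at the reactant end of the path and a charge of 0.44 e on C6 at the transition state.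

How far has each bond come at the saddle point? The two carbon-carbon bonds show a bond order of 0.44 for C6-C9 and a bond order of 0.34 for C9-C1. The two bonds to nitrogen show a bond order of 1.20 for C1-N8 and a bond order of 1.12 for C6-N8. C6-C9 stands at 43% of its change in bond order, and C9-C1 stands at 67% of its change in bond order. On average the two forming and breaking bonds stand at 55% of their change in bond order. Along the path the bonds change in one stage.

One question remains, the place of the saddle point on the path. The blind forecast that the transition state would be central holds: the saddle point is central.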